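`CO[C@@H:2]1[CH:4]=[CH:3][S:5]1`

A methoxy group stands on C2 in the reaction `CO[C@@H:2]1[CH:4]=[CH:3][S:5]1>>CO/[CH:2]=[CH:4]/[CH:3]=[S:5]`, and that carbon is the one saturated member of a four-membered ring of C2, C4, C3 and S5. C2 thus holds two heteroatoms, the methoxy oxygen and the ring sulfur S5, beside one hydrogen and C4. Next to it, C4 and C3 each bear one hydrogen and share the ring's one double bond. S5 is bonded to C2 and C3 and carries no substituent, and neither side of the reaction shows a formal charge. The reactant has one stereocentre, at C2; the product has none, and it is drawn with the methoxy group and C3 trans about the C4-C2 double bond.

Set side by side, the two drawings differ in connectivity at one place. S5-C2 breaks, so the ring opens to a chain that runs C2, C4, C3, S5, and no new bond forms between atoms that were apart. The other three changes lie along that chain: S5-C3 rises to a double bond, C4-C2 rises to a double bond, and C3-C4 drops to a single bond. The methoxy group therefore stands on a carbon-carbon double bond in the product, and S5 is the end atom of a carbon-sulfur double bond. The drawings give the bonds that change at the two ends of the step; they give neither the height of the barrier between those ends nor the order in which the changes proceed along the path. How high is the barrier to this ring opening?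

Energies are electronic, at B3LYP-D3(BJ)/def2-SVP; the barrier is counted from the minimum at the reactant end of the path; each number in a solvent rests on single points at the gas-phase geometries and is set against the gas phase; 0.5 kcal/mol or less counts as about the same. The calculation gives this ring opening a barrier of 8.4 kcal/mol in the gas phase. Acetonitrile lowers the barrier by 2.6 kcal/mol in the conductor-like model and lowers it by 2.7 kcal/mol in SMD. Toluene lowers the barrier by 1.3 kcal/mol in the conductor-like model and lowers it by 1.4 kcal/mol in SMD. Of the two solvents in the conductor-like model, acetonitrile gives the lower barrier, by 1.3 kcal/mol. The charges are IAO charges. The labelled atoms are C2, which bears the methoxy group, C3, C4 and S5, the ring atoms of the reactant as drawn, and the bonds that change at them are S5-C2, which breaks, S5-C3 and C4-C2, which each rise to a double bond, and C3-C4, which drops to a single bond. At the transition state the labelled atoms bear 0.26 e more charge, signs aside, than at the reactant end of the path. Of every 100 steps computed alike whose labelled atoms bear over 0.10 e more charge, signs aside, at the transition state, acetonitrile in the conductor-like model lowers the barrier in 64, leaves it about the same in 21 and raises it in 15: this step is one of the 64 with the lower barrier; in SMD acetonitrile lowers this step's barrier.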